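`C=CC[N:7]=[N+:8]=[N-:9].Fc1cccc([C:5]#[CH:3])c1`

Notes to self on this step. Read the groups off first: N7 carries the allyl group, C5 carries the meta-fluorophenyl ring, and C3 carries only its hydrogen. C5 and C3 are the two alkyne carbons, and N9 is the free end of the azide.

The reaction as drawn: `C=CC[N:7]=[N+:8]=[N-:9].Fc1cccc([C:5]#[CH:3])c1>>C=CC[n:7]1[n:8][n:9][cH:3][c:5]1-c1cccc(F)c1`

As drawn, from left to right, this step is a 1,3-dipolar cycloaddition of an azide to an alkyne.

N7-C5 and N9-C3 are the two new bonds, so a triazole ring closes with the aryl ring and the allyl group on neighbouring ring atoms.

The forecaster reasoned that the azide must bend and the alkyne must distort on the way to the saddle point. The forecaster judged that the aryl ring beside the allyl group would add to the cost. The forecaster thought the meta-fluorine would nudge the barrier down slightly. The forecaster expected a strong release of energy because two pi bonds are traded for two sigma bonds and a triazole ring forms.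

Now for the energies. The setting, unless another is named: electronic energy, ωB97M-V/def2-TZVP//B3LYP-D3(BJ)/def2-SVP, the gas phase, with a barrier measured from the separated molecules.

At the transition state the reacting atoms form a ring of five atoms. The calculation gives the step an 18.1 kcal/mol barrier in electronic energy above the separated molecules at ωB97M-V/def2-TZVP//B3LYP-D3(BJ)/def2-SVP in the gas phase. On the height of this climb, the blind forecast of 25.5 kcal/mol for the barrier in electronic energy above the separated molecules at ωB97M-V/def2-TZVP//B3LYP-D3(BJ)/def2-SVP in the gas phase turned out 7.4 kcal/mol too high.

Now the same saddle point in the other kinds of energy. With the zero-point term included, the step carries an 18.7 kcal/mol barrier in electronic energy with zero-point energy above the separated molecules at ωB97M-V/def2-TZVP//B3LYP-D3(BJ)/def2-SVP in the gas phase. Enthalpy brings an 18.3 kcal/mol barrier in enthalpy above the separated molecules at ωB97M-V/def2-TZVP//B3LYP-D3(BJ)/def2-SVP in the gas phase.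

Free energy is the next kind on the list, and here the step has a 31.3 kcal/mol barrier in free energy (harmonic, 1 atm) above the separated molecules at ωB97M-V/def2-TZVP//B3LYP-D3(BJ)/def2-SVP in the gas phase. Going from electronic energy to free energy (harmonic, 1 atm) at B3LYP-D3(BJ)/def2-SVP in the gas phase raises the barrier, counted from the separated molecules, by 13.2 kcal/mol. Treating the low modes after Grimme, the calculation arrives at a 32.5 kcal/mol barrier in free energy (low modes after Grimme, 1 atm) above the separated molecules at ωB97M-V/def2-TZVP//B3LYP-D3(BJ)/def2-SVP in the gas phase.

The standard state is the reference condition at which each species is taken to stand when a free energy is quoted, and for dissolved species that condition is a fixed concentration instead of a fixed gas pressure. On the molar standard state the step shows a 29.4 kcal/mol barrier in free energy (harmonic, 1 M) above the separated molecules at ωB97M-V/def2-TZVP//B3LYP-D3(BJ)/def2-SVP in the gas phase. The low-mode treatment on that same standard state yields a 30.6 kcal/mol barrier in free energy (low modes after Grimme, 1 M) above the separated molecules at ωB97M-V/def2-TZVP//B3LYP-D3(BJ)/def2-SVP in the gas phase.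

Last, where the step leads. The path ends with a -69.8 kcal/mol reaction energy in electronic energy between the minima at the two ends of the path at ωB97M-V/def2-TZVP//B3LYP-D3(BJ)/def2-SVP in the gas phase. The geometry level has a -67.0 kcal/mol reaction energy in electronic energy between the minima at the two ends of the path at B3LYP-D3(BJ)/def2-SVP in the gas phase. The free molecules show a -75.1 kcal/mol reaction energy in electronic energy between the separate, relaxed molecules of the two sides at ωB97M-V/def2-TZVP//B3LYP-D3(BJ)/def2-SVP in the gas phase. The blind forecast of -66.0 kcal/mol for the reaction energy in electronic energy between the separate, relaxed molecules of the two sides at ωB97M-V/def2-TZVP//B3LYP-D3(BJ)/def2-SVP in the gas phase turned out 9.1 kcal/mol too high.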